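`CC(C)[C:2]([O:6][CH2:7][C:8]#[CH:4])=[CH2:3]`

Start with what hangs on the reacting atoms. C2 carries an isopropyl group, which sits right next to the action without taking part in it. C2 also carries the oxygen O6 and is double-bonded to C3, a methylene end with two hydrogens and no substituent. O6 links to C7, a methylene carbon, and C7 is attached to C8, the inner carbon of a carbon-carbon triple bond. The other end of that triple bond, C4, is a terminal alkyne carbon with one hydrogen on it. The starting material `[CH:4]#[C:8][CH2:7][O:6][C:2](=[CH2:3])C(C)C` is therefore an enol ether with a propargyl group on its oxygen. It has no ring, and the isopropyl group on C2 is the one branch off the chain C3, C2, O6, C7, C8, C4. The step as drawn is `CC(C)[C:2]([O:6][CH2:7][C:8]#[CH:4])=[CH2:3]>>CC(C)[C:2](=[O:6])[CH2:3][CH:4]=[C:8]=[CH2:7]`.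

The step drawn here, read from left to right, is a propargyl Claisen-type [3,3]-sigmatropic rearrangement to an allene.

Now go through the bonds. C3-C4 forms, joining the methylene end of the enol ether to the alkyne end. O6-C7 breaks, and the propargyl carbon comes off the oxygen. C2-O6 rises to a double bond, and this is the new ketone carbonyl. C3-C2 drops to a single bond. C7-C8 rises to a double bond. C8-C4, a triple bond in the reactant, is a double bond in the product. C4, C8 and C7 thus make up the allene of `[CH2:7]=[C:8]=[CH:4][CH2:3][C:2](=[O:6])C(C)C`: C8 is its central carbon with no hydrogen, C7 is its methylene end, and C4 keeps its one hydrogen and is now bonded to C3. C3 keeps its two hydrogens and stands between the ketone carbon C2 and the allene. The isopropyl group stays on C2, which is now the carbonyl carbon. No atom enters or leaves, and no hydrogen changes its carbon, so starting material and product are isomers. At the saddle point the reacting atoms form a ring of six atoms.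

Counted from the minimum at the reactant end of the path, the energies are electronic, at B3LYP-D3(BJ)/def2-SVP in the gas phase; how far a bond has come is measured by the share made of its change in Wiberg bond order from end to end of the path. The step has a barrier of 26.9 kcal/mol and a reaction energy of -24.9 kcal/mol. The saddle point in numbers: C3-C4 2.08 Å (bond order 0.40) and O6-C7 1.68 Å (bond order 0.62). On the mean the two forming and breaking bonds have come 37% of their way at the saddle point; the 206 steps of its class computed alike show a median of 39%, eight of ten between 35% and 40%: this step lies inside that span. Of these steps the half with a reaction energy of -23.6 kcal/mol or under has its saddle points at a median of 38%, the other half at 40%: in this class the bonds have come less far at the saddle points of the more downhill steps; this step is of the more downhill half. Three classes, computed alike and ordered by their median reaction energies, each with that median and, behind it, the median of how far the bonds have come at its saddle points: 54 steps of the kind a [2+2] cycloaddition of a ketene with an alkyne to a cyclobutenone: -40.7 kcal/mol, 36%; this step's own class, 206 steps: -23.6 kcal/mol, 39%; 237 steps of the kind a loss of carbon dioxide from a 1,3,4-oxathiazol-2-one to a nitrile sulfide: +8.3 kcal/mol, 62%. Eight of ten or more of the steps of this step's class keep within 4 points of its median; allow for as much on a next step of the class; less far the more downhill that next step is.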